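`C[C@H:3]1[CH:7]=[C:8](c2ccc(Cl)cc2)[CH2:5][S:1]1(=O)=O>>C/[CH:3]=[CH:7]\[C:8](c1ccc(Cl)cc1)=[CH2:5].O=[S:1]=O`

`C[C@H:3]1[CH:7]=[C:8](F)[CH2:5][S:1]1(=O)=O>>C/[CH:3]=[CH:7]\[C:8](F)=[CH2:5].O=[S:1]=O`

The pair shown is made of two reactions of a single class: from left to right as drawn, a cheletropic loss of sulfur dioxide from a 3-sulfolene to a diene each time.

The same five atoms carry the change in the 4-chlorophenyl member and in the fluoro member: S1, C3, C7, C8 and C5. On the left-hand side of each reaction stands one molecule, a five-membered ring closed through S1, with two oxygens on that sulfur, a methyl group on C3 and a double bond between C7 and C8. On the right-hand side stand two molecules: sulfur dioxide and an open-chain diene.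

The bond changes are the same for both members. C3-S1 breaks and C5-S1 breaks. The ring is then open, and the sulfur with its two oxygens is a molecule of its own. C3-C7 rises to a double bond. C8-C5 rises to a double bond. C7-C8 drops to a single bond.

The one group that differs sits on C8: a 4-chlorophenyl group in the 4-chlorophenyl member, a fluorine atom in the fluoro member. C8 is itself an atom whose bonds change. On the left-hand side it is one end of the ring double bond, bonded to C5 and separated from S1 by C5. On the right-hand side the group stands on the same atom, now an inner carbon of the diene, with C5 as a methylene end. In the 4-chlorophenyl member the chlorine stands para to the bond to C8.

Only the medium changes; the reaction energies stay electronic and at B3LYP-D3(BJ)/def2-SVP; which member has the lower, that is the more negative, reaction energy is said only for differences above 1.0 kcal/mol; the structures of reactants and products were optimised once, in the gas phase, and both media use them; one definition serves both members: right-hand side less left-hand side, taken between the separate, relaxed molecules of the two sides.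

Taken in the gas phase, the reaction energy is 12.4 kcal/mol in the 4-chlorophenyl member's case and 5.5 kcal/mol in the fluoro member's; the fluoro member's reaction energy is the lower of the two, by 6.9 kcal/mol.

The reaction energies in a conductor-like polarizable continuum model of toluene are 14.6 kcal/mol (the 4-chlorophenyl member) and 7.0 kcal/mol (the fluoro member); the fluoro member's reaction energy is the lower of the two, by 7.6 kcal/mol.

Subtracting the 4-chlorophenyl member's reaction energy from the fluoro member's gives the energy of a formal exchange: the fluoro member's reaction forwards, the 4-chlorophenyl member's backwards.

The 4-chlorophenyl member's reaction energy shifts by +2.2 kcal/mol between the gas phase and the conductor-like model of toluene; the fluoro member's shifts by +1.5 kcal/mol; the difference between the two changes by 0.7 kcal/mol, from -6.9 kcal/mol to -7.6 kcal/mol.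

For 365 pairs from 285 reactions of the class, this change of medium shifts a reaction energy by 1.7 kcal/mol and the difference within a pair by 0.2 kcal/mol, median sizes; in eight pairs out of ten the difference changes by at most 0.5 kcal/mol; a lower member can be named in the gas phase in 269 pairs: in the conductor-like model of toluene the same member is lower in 262, the other in none, and the call is too close in 7; that count includes this pair.

If a further pair from the class is to be judged, no correction is applied: the difference in the gas phase is taken over in the conductor-like model of toluene, and eight times out of ten that misses by 0.5 kcal/mol or less; in 262 of the 269 ranked pairs the lower member stays the same; one reaction energy alone shifts by 1.7 kcal/mol in the median, at least double the 0.2 kcal/mol of a difference; the 0.5 kcal/mol reflects how the differences scatter, not how accurate the continuum model is.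

This pair's own difference changes by 0.7 kcal/mol between the two settings, outside the rule's 0.5 kcal/mol; in the gas phase as in the conductor-like model of toluene, the lower reaction energy belongs to the fluoro member.

How often such an estimate holds was counted on some computed cases of the class; for further cases it may hold less often.

The gas-phase reaction energies are better taken from ωB97M-V/def2-TZVP, which on the same geometries gives +20.5 kcal/mol for the 4-chlorophenyl member and +15.7 kcal/mol for the fluoro member.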